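Let us begin with the ring of atoms in which the bonds change, and let us write the step on the board: `CC[N+:1](=[CH2:7])[O-:5].COC(C[C:8]#[CH:4])OC>>CC[N:1]1[CH2:7][C:8](CC(OC)OC)=[CH:4][O:5]1`. The left side holds two molecules. In `[CH2:7]=[N+:1]([O-:5])CC`, N1 carries the ethyl group and a formal positive charge, C7 is a methylene end double-bonded to N1, and O5 carries a formal negative charge. In `[CH:4]#[C:8]CC(OC)OC`, C4 is the terminal alkyne carbon, and C8 bears a methylene group that leads to the carbon with the two methoxy groups.

The step drawn here, read from left to right, is a 1,3-dipolar cycloaddition of a nitrone to an alkyne.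

Two bonds form, C7-C8 and O5-C4. C7-N1 drops to a single bond, and C8-C4, a triple bond as drawn, drops to a double bond. At the saddle point the reacting atoms form a ring of five atoms: N1, C7, C8, C4 and O5. The product, `CC[N:1]1[CH2:7][C:8](CC(OC)OC)=[CH:4][O:5]1`, carries no formal charge, has N1 bonded to O5, and keeps the side chain on C8.

The saddle point and the minima on both sides are optimised at B3LYP-D3(BJ)/def2-SVP, and every other level we use is a single point on those geometries. So we put our questions on the board. How high is the barrier at the geometry's own level? What does each of the other levels give for this saddle point? What reaction energy does each give for the two sides of the arrow?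

Here the level is B3LYP-D3(BJ)/def2-SVP in the gas phase, energies are told in electronic energy and a barrier is measured from the separated molecules, save where something else is named. For the step as drawn, the calculation finds a 7.7 kcal/mol barrier at B3LYP-D3(BJ)/def2-SVP in the gas phase, in electronic energy, above the separated molecules. Across the arrow we write a reaction energy of -50.7 kcal/mol at B3LYP-D3(BJ)/def2-SVP in the gas phase, in electronic energy, between the separate, relaxed molecules of the two sides.

Now we take the other levels one at a time. We begin by taking the dispersion term away from the geometry's own level, which leaves B3LYP/def2-SVP. The saddle point now carries a 16.1 kcal/mol barrier at B3LYP/def2-SVP//B3LYP-D3(BJ)/def2-SVP in the gas phase, in electronic energy, above the separated molecules. Next to it we write a reaction energy of -42.3 kcal/mol at B3LYP/def2-SVP//B3LYP-D3(BJ)/def2-SVP in the gas phase, in electronic energy, between the separate, relaxed molecules of the two sides. At B3LYP-D3(BJ)/def2-SVP, in electronic energy, the D3(BJ) dispersion term lowers the barrier, counted from the separated molecules, by 8.4 kcal/mol.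

Next on the board is PBE0-D3(BJ)/def2-TZVP. For the step it gives an 11.6 kcal/mol barrier at PBE0-D3(BJ)/def2-TZVP//B3LYP-D3(BJ)/def2-SVP in the gas phase, in electronic energy, above the separated molecules. Its entry for the two sides is a reaction energy of -51.1 kcal/mol at PBE0-D3(BJ)/def2-TZVP//B3LYP-D3(BJ)/def2-SVP in the gas phase, in electronic energy, between the separate, relaxed molecules of the two sides. In electronic energy in the gas phase, the change from B3LYP-D3(BJ)/def2-SVP to PBE0-D3(BJ)/def2-TZVP//B3LYP-D3(BJ)/def2-SVP raises the barrier, counted from the separated molecules, by 3.9 kcal/mol.

Two names remain, ωB97M-V/def2-TZVP and ωB97X-D/def2-TZVP, and we take them in that order. With the first name we write down a 13.9 kcal/mol barrier at ωB97M-V/def2-TZVP//B3LYP-D3(BJ)/def2-SVP in the gas phase, in electronic energy, above the separated molecules. Under it goes a reaction energy of -49.8 kcal/mol at ωB97M-V/def2-TZVP//B3LYP-D3(BJ)/def2-SVP in the gas phase, in electronic energy, between the separate, relaxed molecules of the two sides. In electronic energy in the gas phase, the change from B3LYP-D3(BJ)/def2-SVP to ωB97M-V/def2-TZVP//B3LYP-D3(BJ)/def2-SVP raises the barrier, counted from the separated molecules, by 6.2 kcal/mol.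

The second name brings a 15.5 kcal/mol barrier at ωB97X-D/def2-TZVP//B3LYP-D3(BJ)/def2-SVP in the gas phase, in electronic energy, above the separated molecules. Under that entry we write a reaction energy of -48.4 kcal/mol at ωB97X-D/def2-TZVP//B3LYP-D3(BJ)/def2-SVP in the gas phase, in electronic energy, between the separate, relaxed molecules of the two sides. In electronic energy in the gas phase, the change from B3LYP-D3(BJ)/def2-SVP to ωB97X-D/def2-TZVP//B3LYP-D3(BJ)/def2-SVP raises the barrier, counted from the separated molecules, by 7.8 kcal/mol.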